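`Fc1ccc([C:2]2=[C:5](Cl)[C:1](=[O:9])[C:8](=[O:7])[O:3]2)cc1>>[O+:7]#[C-:8].Fc1ccc([C:2](=[O:3])[C:5](Cl)=[C:1]=[O:9])cc1`

`Clc1ccccc1[C:2]1=[C:5](Cl)[C:1](=[O:9])[C:8](=[O:7])[O:3]1>>[O+:7]#[C-:8].Clc1ccccc1[C:2](=[O:3])[C:5](Cl)=[C:1]=[O:9]`

Each of the two reactions drawn here, read from left to right, is a loss of carbon monoxide from a furan-2,3-dione to an alpha-oxoketene.

The single change between the two structures lies in the aryl group on C2. The 4-fluorophenyl member carries fluorine on the ring carbon para to the carbon bonded to C2; the 2-chlorophenyl member carries chlorine on the ring carbon ortho to it. In each member the reactant holds a five-membered ring of O3, C2, C5, C1 and C8. C2 bears the aryl group and is double-bonded to C5, which bears a chlorine atom common to both members. C1 and C8 are adjacent carbonyl carbons, with O9 on C1 and O7 on C8, and C8 is also bonded to the ring oxygen O3. Two bonds break, O3-C8 and C8-C1, and no new bond forms between atoms that are apart in the reactant. The ring opens and C8 leaves with O7. In the same step, O3-C2 rises to a double bond, C5-C2 drops to a single bond, C1-C5 rises to a double bond and C8-O7 rises to a triple bond. The aryl group stands on C2, an atom at which two of these bonds change their order, and C2 is next to O3, which loses its bond to C8. The products are carbon monoxide, made up of C8 and O7, and a ketene: C1 carries O9 and is double-bonded to C5, which keeps its chlorine and is bonded to the ketone carbon C2, with O3 as the ketone oxygen and the aryl group still in place.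

No structure is optimised anew in the solvent model: the geometries are the gas-phase ones; the zero of both barriers is the reactant at its lowest located minimum; all barriers here are electronic energies from one level, B3LYP-D3(BJ)/def2-SVP; which barrier is the lower is said only for gaps over 1.0 kcal/mol.

The barriers in the gas phase are 35.4 kcal/mol for the 4-fluorophenyl member and 31.3 kcal/mol for the 2-chlorophenyl member, a gap of 4.1 kcal/mol with the 2-chlorophenyl member as the lower.

In a conductor-like polarizable continuum model of acetonitrile one finds a barrier of 38.4 kcal/mol for the 4-fluorophenyl member and of 33.9 kcal/mol for the 2-chlorophenyl member: the two lie 4.5 kcal/mol apart, and the 2-chlorophenyl member has the lower barrier.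

The change from the gas phase to the conductor-like model of acetonitrile moves the 4-fluorophenyl member's barrier by +3.0 kcal/mol and the 2-chlorophenyl member's by +2.6 kcal/mol: the gap (the 2-chlorophenyl member's barrier less the 4-fluorophenyl member's) goes from -4.1 kcal/mol to -4.5 kcal/mol and so moves by 0.4 kcal/mol.

Among 345 counted pairs that 238 reactions of the class form, the same change of medium moves a barrier by 3.0 kcal/mol in the median and a pair's gap by 0.4 kcal/mol, sizes without sign; eight of ten gaps move by 0.9 kcal/mol or less; 196 of the pairs have a gap that is called in the gas phase: in the conductor-like model of acetonitrile the order is kept in 183 of these, turned round in none and too close to call in 13; the count takes in this pair too.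

For a further pair of this class, the gap in the conductor-like model of acetonitrile is usually found within 0.9 kcal/mol of the gap in the gas phase; the barriers themselves move at least twice as far: 3.0 kcal/mol in the median against 0.4 kcal/mol; the 0.9 kcal/mol comes from the spread of the gaps' moves and says nothing of the error of the continuum model.

Worked on this pair: a move of 0.4 kcal/mol, within the allowance of 0.9 kcal/mol; the order of the two holds, with the 2-chlorophenyl member the lower in the gas phase as in the conductor-like model of acetonitrile.

How often such an estimate holds was counted on some computed cases of the class; for further cases it may hold less often.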